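`C[C:3]#[N+:2][S-:7].CN(c1ccccc1)[C:8]#[N:9]`

What does one methyl group on C3 do to the barrier of this ring closure?

The methyl member runs as `C[C:3]#[N+:2][S-:7].CN(c1ccccc1)[C:8]#[N:9]>>CN(c1ccccc1)[c:8]1[s:7][n:2][c:3](C)[n:9]1`. The hydrogen member differs in one group: `C#[N+][S-]` stands where the methyl member has `CC#[N+][S-]`, and the partner `CN(C#N)c1ccccc1` stays as it is. The products are `Cc1nsc(N(C)c2ccccc2)n1` and `CN(c1ccccc1)c1ncns1`, and each holds a five-membered ring.

Where does the varied group sit relative to the reacting atoms? Directly on one of them. C3 carries it, and C3 gains a bond: C3-N9 forms. The other new bond, S7-C8, joins the sulfur to the carbon of the cyano group.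

Three questions stay open. Does the barrier change at all? Do C3-N9 and S7-C8 respond alike at the transition state? Do the charges on the atoms of the new bond shift?

The barrier comes at once. Throughout, barriers are counted from the separated molecules; unless something else is named they are given in electronic energy, in the gas phase, at ωB97M-V/def2-TZVP//B3LYP-D3(BJ)/def2-SVP. The calculation finds that from the hydrogen member to the methyl member the barrier in electronic energy above the separated molecules at ωB97M-V/def2-TZVP//B3LYP-D3(BJ)/def2-SVP in the gas phase goes down by 2.9 kcal/mol, from 9.5 kcal/mol to 6.6 kcal/mol.

Now the transition state of each member. Bond orders are Wiberg bond orders in the IAO basis and charges are IAO charges, at B3LYP-D3(BJ)/def2-SVP. The transition state is early in both members. The group stands on C3. The bond to ask about is C3-N9, then S7-C8. The two members are about the same in the share of its change in bond order that C3-N9 has made, the share of its change in bond order that S7-C8 has made, the charge on S7 and the charge on C8, all at the transition state. For the methyl member's own two bonds, at the transition state of the methyl member, C3-N9 and S7-C8 are about equally far along.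

Where does the step end? In the calculation, the reaction energy in electronic energy between the separate, relaxed molecules of the two sides at ωB97M-V/def2-TZVP//B3LYP-D3(BJ)/def2-SVP in the gas phase for the hydrogen member, -65.5 kcal/mol, is lower than that for the methyl member, -62.5 kcal/mol.

That leaves the two atoms joined by C3-N9. At C3, the atom with the group, the charge on C3 at the transition state of the methyl member, 0.22 e, is more positive than that at the transition state of the hydrogen member, 0.03 e. At N9, the charge on N9 at the transition state of the hydrogen member, -0.29 e, is more positive than that at the transition state of the methyl member, -0.34 e.

Does the charge on N9 go along with the barrier in this pair?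

In this pair the lower barrier in electronic energy above the separated molecules at ωB97M-V/def2-TZVP//B3LYP-D3(BJ)/def2-SVP in the gas phase goes with the more negative charge on N9 at the transition state.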